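Take a look at the step as drawn, everyone: `c1cc[n:3]cc1.Clc1ccc([C:4](=[O:8])[O:2][OH:6])cc1>>c1cc[n+:3]([O-:6])cc1.Clc1ccc([C:4]([OH:8])=[O:2])cc1`. The step drawn here, read from left to right, is an oxidation of a pyridine at nitrogen to its N-oxide by a peracid.

Which bonds do you have to make, and which do you have to break? Two bonds are new on the product side: N3-O6 and H6-O8. Two are gone: O6-H6 and O6-O2.

What are the molecules on the left? The first, `c1cc[n:3]cc1`, is pyridine, a six-membered ring with one nitrogen, N3, which carries neither a hydrogen nor a charge as drawn. Its partner, `[O:8]=[C:4]([O:2][OH:6])c1ccc(Cl)cc1`, is para-chloroperbenzoic acid: a benzene ring with chlorine at one ring position and C4 at the opposite one. C4 has a double bond to O8 and a single bond to O2; O2 is joined to O6, and O6 holds H6.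

And on the right? The first molecule, `[O-:6][n+:3]1ccccc1`, is the oxide of pyridine, with a formal plus charge on N3 and a formal minus charge on O6. The second, `O=C(O)c1ccc(Cl)cc1`, is para-chlorobenzoic acid.

Which oxygen is which at C4? You have to watch the labels here. O8 is the carbonyl oxygen on the left and the hydroxyl oxygen on the right, and C4-O8 drops to a single bond. O2 is a peroxide oxygen on the left and the carbonyl oxygen on the right, and O2-C4 rises to a double bond. How many oxygens does the peracid bring? Three, and pyridine receives one of them, O6.

For both reaction energies the reactant side's energy is taken off the product side's: a difference between the separate, relaxed molecules of the two sides; a single level serves throughout, B3LYP-D3(BJ)/def2-SVP in the gas phase, for geometries and harmonic frequencies too; the class is one in which two molecules become two others; each species counts as an ideal gas at 1 atm, 298.15 K. This step has an electronic reaction energy of -26.9 kcal/mol; in free energy it stands at -25.9 kcal/mol: a correction of +1.0 kcal/mol. By itself the entropy term is +0.5 kcal/mol: no molecule is gained or lost, so little free motion is traded for vibration or back; beside the entropy term stands +0.5 kcal/mol of zero-point energy and thermal enthalpy. Whatever the class, over 2,071 computed steps in which two molecules become two others, the largest with 23 non-hydrogen atoms, the correction has a median of +1.9 kcal/mol, and four in five lie between +0.1 kcal/mol and +3.7 kcal/mol; where no class is known, add 1.9 kcal/mol to the electronic reaction energy and keep a margin of 1.8 kcal/mol. A step run backwards has the opposite correction, though, so that estimate holds only for steps like those counted. The 58 steps counted for this class have their median correction at +1.0 kcal/mol, and four in five of the corrections lie between +0.8 kcal/mol and +1.7 kcal/mol; this step lies inside that range. For a further step of the class: add 1.0 kcal/mol to its electronic reaction energy to obtain the one in free energy; margin 0.7 kcal/mol, that range's farthest reach from its median; a margin here is on the correction alone, not on the reaction energy's own accuracy. On this step the coarser rule gives -25.0 kcal/mol against -25.9 kcal/mol computed: 0.9 kcal/mol apart, inside the coarser rule's margin of 1.8 kcal/mol. With the class's median, -26.9 kcal/mol plus 1.0 kcal/mol, the estimate for this step, -25.9 kcal/mol, meets the computed value to the tenth; of the two the class's rule lands nearer.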